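What could the forecaster see, and what could it not? It could see the structures, the bonds that change, the level and the medium; it could see no number of the calculation. Partner A is `[BH3-:5][NH3+:3]`, which bears H3, N3, B5 and H5, and partner B is `C/[N:9]=[CH:4]/C(C)C`, which bears C4 and N9. On partner A, H3 stands on N3 and H5 stands on B5. On partner B, C4 carries an isopropyl group and a hydrogen, N9 carries a methyl group, and a double bond joins the two. H3-N9 and H5-C4 form, H3-N3 and B5-H5 break, and C4-N9 drops to a single bond.

The forecaster pictured both hydrogens moving in one cyclic arrangement. It reasoned that two neutral partners should pay an entropic cost for such an organised geometry. It argued that the dipolar character of the carbon-nitrogen double bond should keep the intrinsic barrier down. The forecaster reasoned that the boron-hydrogen bond was weaker and more polarizable than the nitrogen-hydrogen bond. It expected the hydride to lead and the proton to trail. From this it expected a stretched B5-H5 and an H3-N9 distance that would still be long. It thought a clearly exergonic reaction should pull the saddle point toward the reactants. It concluded that the transition state would be central overall.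

How high is the barrier, and what is it made of? Energies are given in free energy (low modes after Grimme, 1 M) at ωB97M-V/def2-TZVP//B3LYP-D3(BJ)/def2-SVP in the gas phase, unless something else is named, and a barrier is counted from the separated molecules. What does it cost to bend each partner into shape, and what comes back from their contact? The 29.2 kcal/mol of electronic energy to distort partner A, the 10.0 kcal/mol of electronic energy to distort partner B and the electronic interaction energy of -34.5 kcal/mol between them add up to the barrier of 4.7 kcal/mol in electronic energy above the separated molecules at B3LYP-D3(BJ)/def2-SVP in the gas phase. Which orbital gap is the narrower? The gap from the HOMO of partner B to the LUMO of partner A at B3LYP-D3(BJ)/def2-SVP, 6.8 eV, is smaller than the gap from the HOMO of partner A to the LUMO of partner B at B3LYP-D3(BJ)/def2-SVP, 7.4 eV. Does the height hang on the functional? On the geometries optimised at B3LYP-D3(BJ)/def2-SVP, the saddle point's and those of the minima on both sides, the barrier in free energy (low modes after Grimme, 1 M) above the separated molecules in the gas phase comes to 12.9 kcal/mol at B3LYP-D3(BJ)/def2-SVP, 17.2 kcal/mol at B3LYP-D3(BJ)/def2-TZVP, 18.3 kcal/mol at M06-2X/def2-TZVP, 18.5 kcal/mol at ωB97X-D/def2-TZVP and 19.9 kcal/mol at ωB97M-V/def2-TZVP. The blind forecast of 28.0 kcal/mol for the barrier in free energy (low modes after Grimme, 1 M) above the separated molecules at ωB97M-V/def2-TZVP//B3LYP-D3(BJ)/def2-SVP in the gas phase was 8.1 kcal/mol too high. And the balance between the two sides? The step comes with a -25.3 kcal/mol reaction energy in free energy (low modes after Grimme, 1 M) between the separate, relaxed molecules of the two sides at ωB97M-V/def2-TZVP//B3LYP-D3(BJ)/def2-SVP in the gas phase. Is there anything between the two ends to reckon with? The path runs in one stage.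

Now the saddle point itself. What has to be known is where each hydrogen stands. The optimised structure has an H3-N9 distance of 1.31 Å at the transition state. The forecast of 1.65 Å for H3-N9 was 0.34 Å too long. The bond that H3 leaves shows an H3-N3 distance of 1.27 Å, set against an H3-N3 distance of 1.05 Å at the reactant end of the path. And the bond that H5 leaves? The path starts with a B5-H5 distance of 1.23 Å, and the saddle point has a B5-H5 distance of 1.33 Å at the transition state. The forecast of 1.40 Å for B5-H5 was 0.07 Å too long, which counts as a hit. The bond that H5 is bound for shows an H5-C4 distance of 1.61 Å, set against an H5-C4 distance of 1.12 Å at the product end of the path.

Distances are one measure; the electrons need another. For the next questions, bond orders are Wiberg bond orders in the IAO basis and charges are IAO charges, at B3LYP-D3(BJ)/def2-SVP. What do the four bonds to the travelling hydrogens look like at the saddle point? The bond order of H3-N9 at the transition state, 0.43, is larger than that of H5-C4, 0.28, and the bond order of H3-N3 at the transition state, 0.48, is smaller than that of B5-H5, 0.66. The two remaining bonds show a bond order of 1.50 for C4-N9 at the transition state and a bond order of 0.93 for B5-N3. Do the travelling hydrogens carry charge? The path opens with H3 with a charge of 0.27 e at the reactant end of the path and H5 with a charge of -0.05 e. The saddle point then has H3 with a charge of 0.24 e at the transition state and H5 with a charge of 0.00 e.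

How far has each bond come? H3-N9 stands at 39% of its change in bond order, and H3-N3 stands at 40% of its change in bond order. H5-C4 stands at 30% of its change in bond order, and B5-H5 stands at 33% of its change in bond order. The forecast that the hydride would lead and the proton trail does not hold: by this measure the proton is ahead. On average the four forming and breaking bonds stand at 36% of their change in bond order, with a synchronicity of 0.92 at the transition state. The blind forecast that the transition state would be central does not hold: the saddle point is early.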